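The question is how high the barrier of this step is, and how that height depends on what is quoted as the barrier.

In `C[C:2](CC#N)=[CH2:3]`, C2 carries a methyl group and a cyanomethyl group, and C3 is a bare methylene end. In `[CH:8]#[N+:7][CH2-:1]`, N7 bears a formal positive charge and C1 a formal negative charge, and C8 has one hydrogen and a triple bond to N7. The reaction as drawn is `[CH:8]#[N+:7][CH2-:1].C[C:2](CC#N)=[CH2:3]>>C[C@@:2]1(CC#N)[CH2:1][N:7]=[CH:8][CH2:3]1`. As drawn, from left to right, this step is a 1,3-dipolar cycloaddition of a nitrile ylide to an alkene. Two bonds form, C1-C2 and C8-C3, while C3-C2 drops to a single bond and C8-N7 drops to a double bond. The product ring has five members.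

The forecaster reasoned that this ylide would be a very reactive partner for a simple alkene. The forecaster thought that a bond made at a carbon becoming quaternary would raise the barrier over that of a bare alkene. The remote cyano group should pull the barrier slightly back down. For the reaction energy, the forecaster argued that two pi bonds would be traded for two strong single bonds. The forecaster assumed that building the quaternary centre would cost some energy.

To fix the terms, unless the sentence names something else, read every energy as electronic energy at ωB97M-V/def2-TZVP on geometries from B3LYP-D3(BJ)/def2-SVP in the gas phase and every barrier as measured from the separated molecules. The calculation gives a 9.7 kcal/mol barrier in electronic energy above the separated molecules at ωB97M-V/def2-TZVP//B3LYP-D3(BJ)/def2-SVP in the gas phase. The blind forecast of 9.0 kcal/mol for the barrier in electronic energy above the separated molecules at ωB97M-V/def2-TZVP//B3LYP-D3(BJ)/def2-SVP in the gas phase was 0.7 kcal/mol too low, which counts as a hit.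

The next kind of energy gives an 11.1 kcal/mol barrier in electronic energy with zero-point energy above the separated molecules at ωB97M-V/def2-TZVP//B3LYP-D3(BJ)/def2-SVP in the gas phase. Then comes a 10.5 kcal/mol barrier in enthalpy above the separated molecules at ωB97M-V/def2-TZVP//B3LYP-D3(BJ)/def2-SVP in the gas phase. For free energy, the step has a 22.9 kcal/mol barrier in free energy (harmonic, 1 atm) above the separated molecules at ωB97M-V/def2-TZVP//B3LYP-D3(BJ)/def2-SVP in the gas phase. Its counterpart for the low modes is a 23.2 kcal/mol barrier in free energy (low modes after Grimme, 1 atm) above the separated molecules at ωB97M-V/def2-TZVP//B3LYP-D3(BJ)/def2-SVP in the gas phase. The standard state of a free energy names the concentration of each dissolved species to which that free energy refers. On that scale the step has a 21.0 kcal/mol barrier in free energy (harmonic, 1 M) above the separated molecules at ωB97M-V/def2-TZVP//B3LYP-D3(BJ)/def2-SVP in the gas phase. The matching value for the low modes is a 21.3 kcal/mol barrier in free energy (low modes after Grimme, 1 M) above the separated molecules at ωB97M-V/def2-TZVP//B3LYP-D3(BJ)/def2-SVP in the gas phase.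

The remaining variable is the method applied to fixed geometries. Level after level on the same structures (the saddle point and the minima on both sides, from B3LYP-D3(BJ)/def2-SVP), the barrier in electronic energy above the separated molecules in the gas phase reads 6.6 kcal/mol at B3LYP-D3(BJ)/def2-SVP, 4.9 kcal/mol at B3LYP-D3(BJ)/6-31G(d), 5.7 kcal/mol at PBE0-D3(BJ)/def2-SVP, 9.1 kcal/mol at ωB97X-D/6-311+G(d,p) and 9.7 kcal/mol at ωB97M-V/def2-TZVP. Taken one at a time, with B3LYP-D3(BJ)/def2-SVP as the reference, B3LYP-D3(BJ)/6-31G(d)//B3LYP-D3(BJ)/def2-SVP gives a barrier, counted from the separated molecules, that is 1.7 kcal/mol lower, in electronic energy in the gas phase. Next, with B3LYP-D3(BJ)/def2-SVP as the reference, PBE0-D3(BJ)/def2-SVP//B3LYP-D3(BJ)/def2-SVP moves the barrier, counted from the separated molecules, by no more than 0.9 kcal/mol, in electronic energy in the gas phase: the two values count as about the same. Finally, with B3LYP-D3(BJ)/def2-SVP as the reference, ωB97X-D/6-311+G(d,p)//B3LYP-D3(BJ)/def2-SVP gives a barrier, counted from the separated molecules, that is 2.5 kcal/mol higher, in electronic energy in the gas phase.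

What remains is where the step leads. The step has a reaction energy of -65.0 kcal/mol in electronic energy between the minima at the two ends of the path at B3LYP-D3(BJ)/def2-SVP in the gas phase. It also has a reaction energy of -72.4 kcal/mol in electronic energy between the minima at the two ends of the path at ωB97M-V/def2-TZVP//B3LYP-D3(BJ)/def2-SVP in the gas phase. The path has a reaction energy of -76.4 kcal/mol in electronic energy between the separate, relaxed molecules of the two sides at ωB97M-V/def2-TZVP//B3LYP-D3(BJ)/def2-SVP in the gas phase. The blind forecast of -60.0 kcal/mol for the reaction energy in electronic energy between the separate, relaxed molecules of the two sides at ωB97M-V/def2-TZVP//B3LYP-D3(BJ)/def2-SVP in the gas phase was 16.4 kcal/mol too high.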